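In `C[N+:2](C)(C)[N-:9][C:8](=[O:1])[c:7]1ccccn1>>C[N:2](C)C.c1cc[c:7]([N:9]=[C:8]=[O:1])nc1`, C7-N9 has to be made, and C7-C8 and N9-N2 have to be broken: what does the calculation say about the barrier of this step, and what margin do I keep on a further step of the class?

As drawn, from left to right, this step is a Curtius-type rearrangement of an N-acyl aminimide, the carbon group passing from the acyl carbon to nitrogen as the tertiary amine leaves.

The reactant is a single molecule drawn with two formal charges. N2 carries the positive charge and three methyl groups, and N9, bonded to N2, carries the negative charge. N9 is also bonded to the acyl carbon C8, which has a double bond to O1 and a single bond to C7. C7 belongs to a six-membered ring of five carbons and one nitrogen, and it stands right beside that ring nitrogen. The step gives two molecules. One is trimethylamine, `C[N:2](C)C`, with a neutral N2 bearing its three methyl groups. The other is the isocyanate `[O:1]=[C:8]=[N:9][c:7]1ccccn1`: the new C7-N9 bond joins a neutral N9 directly to the ring, C8-N9 rises to a double bond, and C8 now bears N9 and O1 alone.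

Measured from the reactant at its lowest located minimum, the two barriers share one level, B3LYP-D3(BJ)/def2-SVP in the gas phase, which also gave geometries and harmonic frequencies; in this class one molecule passes through the saddle point. Vibrations keep half a quantum each even at absolute zero: the zero-point energy; its change on the way to the saddle point goes into the barrier. The correction of -3.8 kcal/mol carries this step's electronic barrier, 32.3 kcal/mol, to the barrier with zero-point energy, 28.5 kcal/mol. A median correction of -4.0 kcal/mol comes from 33 counted steps of the class; the range -4.2 kcal/mol to -3.9 kcal/mol covers four of five; the step told here lies over that range. With 4.0 kcal/mol taken off, the electronic barrier met the barrier with zero-point energy within 0.2 kcal/mol in at least four of five counted steps; the same serves for a further step of the class. What the median correction gives here, 28.3 kcal/mol, misses the computed 28.5 kcal/mol by 0.2 kcal/mol: inside the margin; the margin is the longer of that range's two sides from the median, so a step beyond the end nearer the median can still lie inside it.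

How often such an estimate holds was counted on some computed cases of the class; for further cases it may hold less often.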